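`C[C:9](C)=[O+:8][O-:1].[OH2:2]>>C[C:9](C)([O:8][OH:1])[OH:2]`

`FC[C:9](CF)=[O+:8][O-:1].[OH2:2]>>FC[C:9](CF)([O:8][OH:1])[OH:2]`

One class holds both reactions shown: taken from left to right as drawn, either one is an addition of the O-H bond of a single water or alcohol molecule across a carbonyl oxide, computed in the gas phase.

The single change between the two structures is one fluorine atom on each of the two carbons bonded to C9: the fluoro member carries two fluoromethyl groups where the hydrogen member carries two methyl groups. On the left-hand side of each reaction stand two molecules: a carbonyl oxide, in which C9 is doubly bonded to O8 and O8 is bonded to the negatively charged O1, and a water molecule, with O2 bonded to H2. On the right-hand side stands one molecule, in which C9 bears O8 and O2, the oxygen of a hydroxyl group, and O1 bears the former H2. Two bonds are new there, C9-O2 and O1-H2; O2-H2 is lost, and C9-O8 drops to a single bond. On both sides each fluorine stands on a carbon next to C9, and further off from O8, O1, O2 and H2.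

Lower means further towards the negative; at 1.0 kcal/mol or less apart, two reaction energies are too close to call; in the solvent model no structure is relaxed again: reactants and products stand as optimised in the gas phase; the four reaction energies are electronic energies, computed at B3LYP-D3(BJ)/def2-SVP; both reaction energies are defined alike: the difference between the separate, relaxed molecules of the two sides, with the left-hand side subtracted.

The hydrogen member has a reaction energy of -44.1 kcal/mol in the gas phase, the fluoro member one of -51.3 kcal/mol; the difference comes to 7.2 kcal/mol, and the lower value belongs to the fluoro member.

The hydrogen member's reaction energy in a conductor-like polarizable continuum model of toluene amounts to -40.1 kcal/mol, the fluoro member's to -48.0 kcal/mol: the fluoro member is lower in reaction energy by 7.9 kcal/mol.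

Subtracting the hydrogen member's reaction energy from the fluoro member's gives the energy of a formal exchange: the fluoro member's reaction forwards, the hydrogen member's backwards.

Between the gas phase and the conductor-like model of toluene the shifts in reaction energy are +4.0 kcal/mol for the hydrogen member, +3.3 kcal/mol for the fluoro member; that takes the difference from -7.2 kcal/mol to -7.9 kcal/mol: a change of 0.7 kcal/mol.

From 95 reactions of this class 132 pairs were formed and counted: one reaction energy shifts by 3.6 kcal/mol and a pair's difference by 0.3 kcal/mol (median sizes); in eight pairs out of ten the difference changes by 0.7 kcal/mol at most; of 87 pairs with a lower member in the gas phase, that member is still the lower in the conductor-like model of toluene in 81, the other one in none, and the call is too close in 6; that count includes this pair.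

In the case of one more pair from this class, the difference in the gas phase is kept as the estimate in the conductor-like model of toluene, with 0.7 kcal/mol either way covering eight cases out of ten; of the 87 ranked pairs the ranking survives in 81; the 0.3 kcal/mol of a difference compares with 3.6 kcal/mol for a reaction energy on its own: at least double; the accuracy of the continuum model is not what these counts test.

This pair: a change of 0.7 kcal/mol in the difference, within the 0.7 kcal/mol that covers eight pairs in ten; and the fluoro member keeps the lower reaction energy from the gas phase to the conductor-like model of toluene.

How often such an estimate holds was counted on some computed cases of the class; for further cases it may hold less often.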